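What correction does the barrier of this step take, in which direction, and what margin belongs on a further reaction of its class? Read from `CC(=O)c1cccc([C:4]#[N+:9][S-:7])c1.CO[CH:2]=[CH2:3]>>CO[C@H:2]1[C:4](c2cccc(C(C)=O)c2)=[N:9][S:7][CH2:3]1`, C4 bears a phenyl ring, and that ring carries an acetyl group meta to C4. N9 stands between C4 and S7, with a formal positive charge on N9 and a formal negative charge on S7. In methyl vinyl ether, C2 bears a methoxy group and one hydrogen, and C3 is a methylene end with two hydrogens. As drawn, from left to right, this step is a 1,3-dipolar cycloaddition of a nitrile sulfide to an alkene.

The nitrile sulfide supplies the three-atom chain of C4, N9 and S7, whose two ends are C4 and S7. Methyl vinyl ether supplies the two alkene carbons, C2 and C3, joined by a double bond. Two bonds form. C4-C2 joins the chain end bearing the phenyl ring to the alkene carbon bearing the methoxy group, and S7-C3 joins the sulfur end to the methylene end. C2-C3 drops to a single bond. C4-N9, drawn as a triple bond in the nitrile sulfide, is drawn as a double bond in the product. The acetyl group, the phenyl ring and the methoxy group take no part in the bond changes as drawn.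

The product `CO[C@@H:2]1[CH2:3][S:7][N:9]=[C:4]1c1cccc(C(C)=O)c1` holds a new five-membered ring of one sulfur, one nitrogen and three carbons, and it carries no formal charge. In that ring C2 is a stereocentre as drawn, bearing the methoxy group and one hydrogen, and C4 bears the phenyl ring.

Both barriers count from the separated molecules, at B3LYP-D3(BJ)/def2-SVP in the gas phase, with geometries and harmonic frequencies of that level; in this class two molecules meet at the saddle point. Added here is the change in zero-point energy, the energy that a molecule's vibrations keep even at absolute zero. In electronic energy 7.1 kcal/mol, with zero-point energy 7.8 kcal/mol: this reaction's correction comes to +0.7 kcal/mol. 491 reactions of the class are counted: their median correction is +1.0 kcal/mol, and four of five run from +0.7 kcal/mol to +1.3 kcal/mol. What to try on a further reaction of the class: add 1.0 kcal/mol, allow a margin of 0.3 kcal/mol; at least four cases in five stayed inside that. Here: 7.1 kcal/mol plus 1.0 kcal/mol makes 8.1 kcal/mol, against 7.8 kcal/mol computed: 0.3 kcal/mol apart, inside the margin.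

How often such an estimate holds was counted on some computed cases of the class; for further cases it may hold less often.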